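Look at the two reactants as drawn before anything else. The methyl member is `C/[C:5](N)=[N:7]/[C:3](C)(C)[N:4](C)C`, the hydrogen member `C/[C:5](N)=[N:7]/[CH:3](C)[N:4](C)C`. In both, C3 is a saturated carbon bonded to N7, to the dimethylamino nitrogen N4 and to a methyl group. N7 is double-bonded to C5, and C5 bears a methyl group and an amino group.

What must change? Compare reactant and product in `C/[C:5](N)=[N:7]/[C:3](C)(C)[N:4](C)C>>C[C:5](N)([N:7]=[C:3](C)C)[N:4](C)C`. N4-C5 forms, C3-N4 breaks, C5-N7 drops to a single bond, and C3-N7 rises to a double bond. The four reacting atoms make a ring of four at the saddle point.

Where does the one change sit? On C3 itself, an atom that gives up a bond: a second methyl group in one member, a hydrogen in the other.

What would you expect from that? The forecaster reasoned that C3 takes on partial positive character and partial double-bond character toward N7 as its bond to N4 loosens. It reasoned that an additional alkyl group on such a carbon should stabilise both. It also thought that a C3 carrying two methyl groups and two nitrogens would be relieved by letting the dimethylamino group go. The forecaster judged any penalty from the tight ring to be minor, and it expected the methyl member to have the lower barrier.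

Now you need energies, and a convention for them: the level is B3LYP-D3/TZVP in the gas phase and the energies are given in electronic energy, unless something else is named; a barrier is counted from the reactant as the data set optimised it on its own. The energies are the RGD1 data set's own, at B3LYP-D3/TZVP; the set assigned each saddle point to its reaction with a trained classifier and reports no path followed from any of them at a DFT level; bond orders and charges are ours, at B3LYP-D3(BJ)/def2-SVP on the data set's geometries.

On the two barriers: the blind forecast that the methyl member would have the lower barrier does not hold: the barrier in electronic energy at B3LYP-D3/TZVP in the gas phase (above the reactant as the data set optimised it on its own) for the hydrogen member, 60.1 kcal/mol, and that for the methyl member, 59.6 kcal/mol, are about the same. Set side by side, the barrier in electronic energy at B3LYP-D3/TZVP in the gas phase (above the reactant as the data set optimised it on its own) of the methyl member and that of the hydrogen member lie 0.5 kcal/mol apart, which counts as about the same.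

Next, look at each saddle point. The varied group stands on C3. The bond to ask about is C3-N4, set against N4-C5. For the methyl member the calculation gives this comparison: N4-C5 at the transition state of the methyl member, 1.65 Å, is shorter than C3-N4, 1.83 Å. For the hydrogen member the calculation finds that C3-N4 at the transition state of the hydrogen member, 1.80 Å, is longer than N4-C5, 1.67 Å.

How far has each bond come? A word on the measure: the bond orders are of Wiberg's kind, in the IAO basis, at B3LYP-D3(BJ)/def2-SVP on the data set's geometries. By that measure, N4-C5 is further along than C3-N4 at the transition state of the methyl member, and at the transition state of the hydrogen member, C3-N4 is less advanced than N4-C5. Across the pair, the two members are about the same in the N4-C5 distance, the share of its change in bond order that N4-C5 has made and the share of its change in bond order that C3-N4 has made, all at the transition state. On the position of the saddle point, the transition state is central in both members.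

And the product side? According to the calculation, the reaction energy in electronic energy at B3LYP-D3/TZVP in the gas phase (between the molecules of the two sides, each as the data set optimised it on its own) for the hydrogen member, 13.0 kcal/mol, and that for the methyl member, 13.9 kcal/mol, are about the same.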